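Two molecules stand side by side, `CO/[CH:8]=[CH:6]/[CH2:5][SiH3:7]` and `[SiH3:7][CH2:5]/[CH:6]=[CH:8]/c1ccccc1`. Each has a silyl group on the methylene carbon C5, and C5 is joined to C6, which is double-bonded to C8. They differ in one group only, the one on C8: a methoxy group in the methoxy member and a phenyl ring in the phenyl member. The reaction carries silicon from one end of this three-carbon chain to the other, as in `CO/[CH:8]=[CH:6]/[CH2:5][SiH3:7]>>CO[C@H:8]([CH:6]=[CH2:5])[SiH3:7]`. Si7-C8 forms and Si7-C5 breaks, while C5-C6 rises to a double bond and C6-C8 drops to a single bond. The varied group sits directly on an atom that gains a bond, the carbon that receives Si7. What does this one exchange do to the barrier of the shift? How long are the two bonds to Si7 at each transition state? And where does each step end?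

For the energies of this account, unless something else is named, an energy here is an electronic energy at ωB97M-V/def2-TZVP on geometries from B3LYP-D3(BJ)/def2-SVP in the gas phase, and a barrier is counted from the reactant at its lowest located minimum. In the calculation, going from the phenyl member to the methoxy member raises the barrier in electronic energy above the reactant at its lowest located minimum at ωB97M-V/def2-TZVP//B3LYP-D3(BJ)/def2-SVP in the gas phase by 8.2 kcal/mol, from 47.3 kcal/mol to 55.5 kcal/mol.

The transition states come next, and for them by bond order is meant the Wiberg bond order in the IAO basis, by charge the IAO charge, at B3LYP-D3(BJ)/def2-SVP. Where does each saddle point stand on its path? The transition state is central in both members. The varied group stands on C8. The bond to look at now is the new one at that carbon, Si7-C8, and here Si7-C8 at the transition state of the phenyl member, 2.34 Å, is longer than that bond at the transition state of the methoxy member, 2.29 Å. At the other end of the chain sits Si7-C5, and for this bond Si7-C5 at the transition state of the phenyl member, 2.41 Å, is longer than that bond at the transition state of the methoxy member, 2.36 Å. Which of the two bonds to Si7 has come further within each member? At the transition state of the phenyl member, Si7-C5 is further along than Si7-C8, and at the transition state of the methoxy member, Si7-C5 is further along than Si7-C8.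

Where does the step end? The products are `[CH2:5]=[CH:6][C@H:8]([SiH3:7])OC` and `[CH2:5]=[CH:6][C@@H:8]([SiH3:7])c1ccccc1`, each with both Si7 and the varied group on C8. As computed, the reaction energy in electronic energy between the separate, relaxed molecules of the two sides at ωB97M-V/def2-TZVP//B3LYP-D3(BJ)/def2-SVP in the gas phase for the methoxy member, 8.1 kcal/mol, is higher than that for the phenyl member, 4.4 kcal/mol.

What charge sits on the three reacting atoms at the saddle point? For the migrating silicon, the charge on Si7 at the transition state of the phenyl member, 0.73 e, and that at the transition state of the methoxy member, 0.72 e, are about the same. Then comes C8, the carbon that bears the varied group, where the charge on C8 at the transition state of the phenyl member, -0.27 e, is more negative than that at the transition state of the methoxy member, -0.06 e. At C5, the carbon that silicon leaves, the charge on C5 at the transition state of the phenyl member, -0.41 e, is more positive than that at the transition state of the methoxy member, -0.50 e.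

Does the charge on C5 at the transition state go along with the barrier in this pair?

In this pair the lower barrier in electronic energy above the reactant at its lowest located minimum at ωB97M-V/def2-TZVP//B3LYP-D3(BJ)/def2-SVP in the gas phase goes with the less negative charge on C5 at the transition state.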